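Bonds to make and break, read off the labels of `CCOC(=O)[C:2]1=[CH:3][CH2:5][S:4](=O)(=O)[CH2:1][CH:10]=[CH:8]1>>CCOC(=O)/[C:2]([CH:3]=[CH2:5])=[CH:8]/[CH:10]=[CH2:1].O=[S:4]=O`: C5-S4 and C1-S4 break, C5-C3, C2-C8 and C10-C1 each rise to a double bond, and C3-C2 and C8-C10 each drop to a single bond.

The step drawn here, read from left to right, is a cheletropic loss of sulfur dioxide from a 2,7-dihydrothiepine 1,1-dioxide to a hexa-1,3,5-triene whose middle double bond is cis along the chain.

The reactant is a seven-membered ring, running S4, C5, C3, C2, C8, C10, C1 and back to S4. The sulfur carries two oxo oxygens besides its two ring carbons, and those carbons, C5 and C1, are methylene groups. The four other ring carbons hold the two double bonds, C3-C2 and C8-C10, linked through the single bond C2-C8. C2 bears the ethyl ester group and no hydrogen, while C3, C8 and C10 bear one hydrogen each.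

In the products the ring is gone. S4 leaves with its two oxygens as sulfur dioxide, and C5 and C1 are now the terminal methylene ends of an open six-carbon chain. C2 bears the ester group on that chain, between C3 and C8.

Geometries from B3LYP-D3(BJ)/def2-SVP; on them electronic energies in the gas phase, barriers from the reactant at its lowest located minimum.

At B3LYP/def2-SVP this step's barrier is 18.9 kcal/mol, at B3LYP-D3(BJ)/def2-SVP 20.5 kcal/mol: a move by +1.6 kcal/mol.

Of its class 109 steps are computed alike: for them that move has a median of +1.6 kcal/mol, and eight of ten lie between +0.8 kcal/mol and +1.8 kcal/mol: this step lies inside that span.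

The barrier at B3LYP-D3(BJ)/def2-SVP of a next step computed alike is estimated by its barrier at B3LYP/def2-SVP with the class's median added, give or take 0.8 kcal/mol: the sum lay that near in eight of ten or more of the steps counted.

If nothing is added, this step's barrier at B3LYP/def2-SVP is 1.6 kcal/mol off the one at B3LYP-D3(BJ)/def2-SVP; adding the median gives 20.5 kcal/mol and leaves 0.0 kcal/mol: within the allowance.

This step belongs to the 109 steps counted. On the same geometries the more reliable ωB97M-V/def2-TZVP gives this step a barrier of 37.5 kcal/mol.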